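`C[C:6]#[N+:1][CH-:10][C:4](Oc1ccccc1)=[C:5](C)[CH3:8]>>C/[CH:6]=[N:1]/[CH:10]=[C:4](/Oc1ccccc1)[C:5](C)=[CH2:8]`

`CCC(=O)[C:4]([CH-:10][N+:1]#[C:6]C)=[C:5](C)[CH3:8]>>CCC(=O)/[C:4](=[CH:10]/[N:1]=[CH:6]/C)[C:5](C)=[CH2:8]`

Each of the two reactions drawn here, read from left to right, is a [1,6] shift of hydrogen from a methyl group, cis to the dipole on the far carbon of the vinyl group, to the nitrile carbon of a C-vinyl nitrile ylide, giving a 2-azatriene.

What stays the same in both is the whole working end of the molecule. In the phenoxy member and the propanoyl member alike, a methyl group sits on the nitrile carbon C6, C6 is joined to the positively charged nitrogen N1, N1 to the negatively charged C10, which carries one hydrogen, and C10 to C4. C4 is double-bonded to C5, and C5 bears two methyl groups, one of them the C8 methyl that carries H8. That makes a six-atom chain from C8 to C6, with the hydrogen to be moved at one end and its landing site at the other.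

In both, H8-C6 forms and H8-C8 breaks. Along the chain, C8-C5 rises to a double bond, C5-C4 drops to a single bond and C4-C10 rises to a double bond, and the triple link between C6 and N1 is drawn as a double one on the product side. The two formal charges are gone from the drawing.

The one group that changes sits on C4: phenoxy, joined through its oxygen, in the phenoxy member; propanoyl, joined through its carbonyl carbon, in the propanoyl member. No bond to C4 forms or breaks outright. C4 stands next to C5, the carbon carrying C8, and the bond from C4 to the group is drawn alike on both sides.

The products are neutral open chains with three double bonds along the chain: C8 is a methylene end on C5, C5 keeps its other methyl, and C6 carries its methyl and the former H8.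

Both members' barriers are counted from the reactant at its lowest located minimum; all barriers here come from one level, B3LYP-D3(BJ)/def2-SVP, in the gas phase; both kinds of energy are computed on one set of geometries, optimised at B3LYP-D3(BJ)/def2-SVP, with the harmonic frequencies from there; no lower barrier is named where the two lie within 1.0 kcal/mol; a free energy here means 298.15 K and an ideal gas at 1 atm for every molecule.

The phenoxy member comes to a barrier of 13.4 kcal/mol in electronic energy, the propanoyl member to one of 8.6 kcal/mol: the two lie 4.8 kcal/mol apart, and the propanoyl member has the lower barrier.

In free energy the calculation gives 13.4 kcal/mol for the phenoxy member and 9.6 kcal/mol for the propanoyl member; between the two lies a gap of 3.8 kcal/mol, the propanoyl member being the lower.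

Going from electronic energy to free energy, the barrier of the phenoxy member moves by 0.0 kcal/mol, that of the propanoyl member by +1.0 kcal/mol; the gap, the propanoyl member's barrier less the phenoxy member's, goes from -4.8 kcal/mol to -3.8 kcal/mol: a move of 1.0 kcal/mol.

Over 162 counted pairs, made of 148 reactions of this class, a gap moves by 0.4 kcal/mol in the median where a barrier moves by 0.7 kcal/mol (sizes alone), and by 0.8 kcal/mol or less in eight pairs of ten; the order that is called in electronic energy, in 55 pairs, stands in free energy in 45, is turned round in none and is too close to call in 10; the class's count takes in this pair too.

As for a further pair of this class, take the gap in electronic energy as the estimate of the gap in free energy, usually to within 0.8 kcal/mol; a barrier by itself moves by 0.7 kcal/mol in the median, more than a gap (0.4 kcal/mol) but less than twice as far; these numbers are on the change of the kind of energy alone, not on how true the harmonic treatment is.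

The gap of this pair moves by 1.0 kcal/mol, which lies beyond the 0.8 kcal/mol that covers eight cases of ten; and the order stands: the lower barrier is the propanoyl member's in electronic energy and in free energy.

How often such an estimate holds was counted on some computed cases of the class; for further cases it may hold less often.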